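`Cc1c[cH:8][c:9](-[n:7]2[c:1]([S:10]CC(=O)Nc3ccc(S(N)(=O)=O)cc3Cl)nn[c:6]2[CH3:3])[c:5]2c1ccc(C)[n:4]2`

The groups beside the N7-C9 bond are the subject of this case, a triazole joined through N7 to C9 of a quinoline: `Cc1c[cH:8][c:9](-[n:7]2[c:1]([S:10]CC(=O)Nc3ccc(S(N)(=O)=O)cc3Cl)nn[c:6]2[CH3:3])[c:5]2c1ccc(C)[n:4]2`. Next to the axis, C6 bears a methyl group, C1 bears a sulfur substituent, C5 belongs to a fused ring and C8 bears a hydrogen. The sulfur S10 carries a chain that runs through a methylene and an amide to a chlorinated benzene ring with a sulfonamide; N4, the ring nitrogen, is bonded to C5; H8 sits on C8, and H3 on the methyl carbon attached to C6. No bond forms or breaks: this is a biaryl-type turn through the plane. Going through the plane brings C6 past C8 and C1 past C5. Both geometries and energies come from OrbMol v2 (a neural network potential).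

The forecaster read N7 as flanked by two substituted atoms and C9 as flanked by one atom bearing only a hydrogen and another carrying the ring nitrogen, which made the system resemble a heavily substituted biaryl, though a softened one, as the triazole splays its substituents outward and N4 offers a lone pair in place of a peri hydrogen. The forecaster placed the rings almost perpendicular at the start, judging that this removed both clashes and gave up little conjugation, since the electron-poor triazole gained almost nothing from lying in one plane with the quinoline. A small departure from the right angle was allowed, with sulfur leaning slightly toward N4. In the flat form the forecaster saw the methyl group on C6 pressing moderately against the hydrogen on C8, and took the sulfur on C1 against C5 and N4 as the harder contact, with lone pair repulsion added to its bulk. A weak attraction between sulfur and nitrogen was thought to offset a little of this. Bending of the exocyclic bonds, wider angles at C9 and N7 and slight puckering were expected to bring relief. From all this the forecaster judged the barrier sizeable but not locked.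

The results follow the path from the starting form to the final form, with the geometry taken first. A second flat form, C6 beside C5, was left out. The twist of one ring against the other moves from about 80° through 6° at the top of the barrier to about 70°. The torsion C6-N7-C9-C5 is 178° at the top of the barrier. N7-C9 is 1.42 Å in the starting form, 1.45 Å at the top of the barrier and 1.42 Å in the final form. The angle N7-C9-C5 goes from 118° in the starting form to 124° at the top of the barrier and to 119° in the final form. Where C6 passes C8, the nearest approach is H3···H8 at 1.89 Å. Where C1 passes C5, S10···N4 closes to 2.59 Å at the top of the barrier.

Barriers start from the starting minimum, in gas-phase electronic energy, unless noted. The turn requires a climb of 23.7 kcal/mol in electronic energy to the saddle point. The path was followed from one starting conformer. The step ends 2.6 kcal/mol above its start in electronic energy. The profile also holds a return barrier of 21.1 kcal/mol in electronic energy. The thermal treatment gives 25.1 kcal/mol as the free energy of activation at 298 K (low modes treated after Grimme). In free energy at 298 K the end lies at 1.5 kcal/mol against the start. The potential imitates ωB97M-V/def2-TZVPD.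

Two verdicts on the forecast remain to be stated. On the barrier in electronic energy the forecaster named 18.0 kcal/mol, which is 5.7 kcal/mol too low. On the twist at the start the forecaster offered 82°, which is about 2° too wide.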